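Look at the bonds in `CC(C)/[CH:2]=[S+:3]/[O-:9].CO[C:5](C)=[CH2:1]>>CO[C@@:5]1(C)[C@@H:2](C(C)C)[S:3][O:9][CH2:1]1`: C2-C5 and O9-C1 are the two that have to form. C2-S3 drops to a single bond, and C5-C1 drops to a single bond as well. The step drawn here, read from left to right, is a 1,3-dipolar cycloaddition of a sulfine (a thiocarbonyl oxide) to an alkene. This sulfine has two forms, and this step starts from the one with the larger group on carbon across from the oxygen; its barrier and reaction energy count from that form alone. Now sort the atoms: partner A is `CC(C)/[CH:2]=[S+:3]/[O-:9]`, which bears C2, S3 and O9, and partner B is `[CH2:1]=[C:5](C)OC`, which bears C1 and C5.

What sits on the reacting atoms? C2 carries an isopropyl group and a hydrogen. C5 carries a methoxy group and a methyl group, and C1 is a methylene end. The new ring holds C2, S3, O9, C1 and C5, five atoms. You can read all of that off the drawing, and it leaves you with questions. Does one new bond run ahead of the other? How far have they come at the saddle point? How high is the climb?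

Take the geometry next. The optimised saddle point has lengths of 2.21 Å for C2-C5 and 2.07 Å for O9-C1 at the transition state, and the product end of the path has a C2-C5 distance of 1.56 Å at the product end of the path and an O9-C1 distance of 1.41 Å. Charges are IAO charges and bond orders are Wiberg bond orders in the IAO basis, at B3LYP-D3(BJ)/def2-SVP. What do the bond orders tell you? The bond order of C2-C5 at the transition state, 0.39, and that of O9-C1, 0.38, are about the same. Along the path C2-C5 and O9-C1 change together, and the path has a single stage. So where on the path are you? The two forming bonds have made 40% of their change in bond order on average at the transition state, and this is an early transition state.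

Which pair of frontier orbitals should you look at? In the calculation, the gap from the HOMO of partner B to the LUMO of partner A at B3LYP-D3(BJ)/def2-SVP, 4.2 eV, is smaller than the gap from the HOMO of partner A to the LUMO of partner B at B3LYP-D3(BJ)/def2-SVP, 7.7 eV.

Now turn to energies. Unless the sentence names something else, read every energy as electronic energy at PBE0-D3(BJ)/def2-SVP on geometries from B3LYP-D3(BJ)/def2-SVP in the gas phase and every barrier as measured from the complex of the two partners. What does it cost to bend each partner into shape? The electronic distortion energy of partner A at B3LYP-D3(BJ)/def2-SVP in the gas phase, 17.0 kcal/mol, is larger than that of partner B, 12.8 kcal/mol. Against that cost the calculation sets an electronic interaction energy of -13.4 kcal/mol between the two distorted partners at the transition state at B3LYP-D3(BJ)/def2-SVP in the gas phase. And the climb from the complex? The calculation gives a barrier of 21.9 kcal/mol in electronic energy above the complex of the two partners at PBE0-D3(BJ)/def2-SVP//B3LYP-D3(BJ)/def2-SVP in the gas phase. Where does the step end? It closes with a reaction energy that comes to -34.7 kcal/mol in electronic energy between the minima at the two ends of the path at PBE0-D3(BJ)/def2-SVP//B3LYP-D3(BJ)/def2-SVP in the gas phase. A basis as small as def2-SVP describes oxidised sulfur poorly. On the same geometries the more reliable ωB97M-V/def2-TZVP gives this step a barrier of 32.5 kcal/mol and a reaction energy of -20.9 kcal/mol.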